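`C[C:6]#[N+:7][CH2-:9].C[C:4](Oc1ccccc1)=[CH2:2]>>C[C:6]1=[N:7][CH2:9][CH2:2][C@:4]1(C)Oc1ccccc1`

`C[C:6]#[N+:7][CH2-:9].COC(=O)C[C:4](C)=[CH2:2]>>COC(=O)C[C@@:4]1(C)[C:6](C)=[N:7][CH2:9][CH2:2]1`

As drawn, from left to right, either reaction is a 1,3-dipolar cycloaddition of a nitrile ylide to an alkene.

One group differs between the two drawings, and it sits on C4: the phenoxy member has a phenoxy group there, the (methoxycarbonyl)methyl member a (methoxycarbonyl)methyl group. In the phenoxy member an oxygen is bonded to C4 and carries a benzene ring. In the (methoxycarbonyl)methyl member a methylene is bonded to C4 and carries a methyl ester. Note on the shared partner: the nitrile ylide is a chain of C6, N7 and C9. C6 carries a methyl group and is triple-bonded to the positively charged N7, and C9 is a methylene end with the negative charge. The alkene has C2 as its methylene end and C4 as its inner carbon, which holds a methyl group and the varied group. In both members two bonds form, C6-C4 and C9-C2, and no bond is drawn as breaking. C4-C2 drops to a single bond, and C6-N7 to a double bond. So the varied group stands directly on an atom that gains a bond. Each product is a five-membered ring of four carbons and one nitrogen, with one carbon-nitrogen double bond. In it, C4 is bonded to C6, C2, a methyl group and the varied group.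

The zero of both barriers is the separated molecules; the geometries come from B3LYP-D3(BJ)/def2-SVP for both kinds of energy, the harmonic frequencies from the same level; at 1.0 kcal/mol or less a gap counts as too close to call; the barriers are given at B3LYP-D3(BJ)/def2-SVP, in the gas phase, all of them; the zero-point-corrected energy is the electronic energy plus the zero-point energy of the harmonic vibrations. For the phenoxy member the barrier in electronic energy is 6.5 kcal/mol, for the (methoxycarbonyl)methyl member it is 2.0 kcal/mol: the (methoxycarbonyl)methyl member has the lower barrier, by 4.5 kcal/mol. The phenoxy member comes to a barrier of 7.3 kcal/mol in the zero-point-corrected energy, the (methoxycarbonyl)methyl member to one of 3.2 kcal/mol: the (methoxycarbonyl)methyl member has the lower barrier, by 4.1 kcal/mol. With the change of the kind of energy the phenoxy member's barrier moves by +0.8 kcal/mol and the (methoxycarbonyl)methyl member's by +1.2 kcal/mol; the (methoxycarbonyl)methyl member's barrier less the phenoxy member's makes a gap of -4.5 kcal/mol before the change and of -4.1 kcal/mol after, a move of 0.4 kcal/mol. Among 35 counted pairs that 53 reactions of the class form, the median size of a barrier's move is 1.3 kcal/mol, that of a gap's move 0.1 kcal/mol; 0.3 kcal/mol or less is the move of eight gaps in ten; the order that is called in electronic energy, in 23 pairs, stands in the zero-point-corrected energy in 23, is turned round in none and is too close to call in none; this pair is among those counted. Should a further pair of this class come up, the estimate of the gap in the zero-point-corrected energy is the gap in electronic energy, to within 0.3 kcal/mol in eight cases of ten; a single barrier is another matter: its median move, 1.3 kcal/mol, is at least twice the gap's, 0.1 kcal/mol; the 0.3 kcal/mol comes from the spread of the gaps' moves and says nothing of the error of the harmonic treatment. The gap of this pair moves by 0.4 kcal/mol, which lies beyond the 0.3 kcal/mol that covers eight cases of ten; the order of the two holds, with the (methoxycarbonyl)methyl member the lower in electronic energy as in the zero-point-corrected energy.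

How often such an estimate holds was counted on some computed cases of the class; for further cases it may hold less often.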